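`CC[C:2]#[N+:5][CH2-:4].C/[CH:9]=[CH:6]\OC(F)(F)F>>CC[C:2]1=[N:5][CH2:4][C@H:6](OC(F)(F)F)[C@@H:9]1C`

`CC[C:2]#[N+:5][CH2-:4].C/[CH:9]=[CH:6]\CC#N>>CC[C:2]1=[N:5][CH2:4][C@H:6](CC#N)[C@@H:9]1C`

Each of the two reactions drawn here, read from left to right, is a 1,3-dipolar cycloaddition of a nitrile ylide to an alkene.

The single change between the two structures lies on C6 of the alkene: the trifluoromethoxy member carries a trifluoromethoxy group there, and the cyanomethyl member carries a cyanomethyl group. In the trifluoromethoxy member an oxygen atom joins the group to C6; in the cyanomethyl member a methylene carbon does, with the cyano group attached to that carbon. The nitrile ylide is the same molecule in both members, with an ethyl group on C2, a formal positive charge on N5 and a formal negative charge on the methylene end C4. The alkene has its double bond between C9 and C6, and C9 bears a methyl group drawn cis to the changed group. In both reactions two bonds form, C2-C9 and C4-C6, while C2-N5 drops from a triple to a double bond and C9-C6 drops to a single bond. The changed group therefore stands directly on a reacting atom, one that receives a new bond, and it stays there in the product. Each product is a cyclic imine, a five-membered ring holding one nitrogen atom. Its ring atoms run C2, N5, C4, C6, C9, with the ethyl group on C2 and the methyl group on C9.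

Electronic energy and the gas phase apply to every barrier here; which barrier is the lower is said only for gaps over 1.0 kcal/mol; either member's barrier starts from the separated molecules; each structure is the one optimised at B3LYP-D3(BJ)/def2-SVP, whatever the level of its energy.

For the trifluoromethoxy member the barrier at B3LYP-D3(BJ)/def2-SVP is 4.6 kcal/mol, for the cyanomethyl member it is 2.8 kcal/mol; between the two lies a gap of 1.8 kcal/mol, the cyanomethyl member being the lower.

The trifluoromethoxy member comes to a barrier of 6.8 kcal/mol at B3LYP-D3(BJ)/def2-TZVP, the cyanomethyl member to one of 4.8 kcal/mol; the cyanomethyl member's is the lower by 2.0 kcal/mol.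

The barriers move by +2.2 kcal/mol for the trifluoromethoxy member and by +2.0 kcal/mol for the cyanomethyl member between B3LYP-D3(BJ)/def2-SVP and B3LYP-D3(BJ)/def2-TZVP; the gap between the two, counted as the cyanomethyl member's barrier less the trifluoromethoxy member's, changes from -1.8 kcal/mol to -2.0 kcal/mol, by 0.2 kcal/mol.

For the 128 pairs counted in this class, which 130 reactions make up, 2.0 kcal/mol is the median size of a barrier's move and 0.2 kcal/mol that of a gap's; eight of ten gaps move by 0.5 kcal/mol or less; of the 94 pairs with a called gap at B3LYP-D3(BJ)/def2-SVP the order is the same at B3LYP-D3(BJ)/def2-TZVP for 92, the other way round for none and too close to call for 2; this pair is among those counted.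

Where a further pair of the class comes in, the estimate of the gap at B3LYP-D3(BJ)/def2-TZVP is the gap at B3LYP-D3(BJ)/def2-SVP, to within 0.5 kcal/mol in eight cases of ten; a single barrier is another matter: its median move, 2.0 kcal/mol, is at least twice the gap's, 0.2 kcal/mol; what is counted is what the change of level does to a pair's gap, not the error of either level.

The gap of this pair moves by 0.2 kcal/mol, which lies within the 0.5 kcal/mol that covers eight cases of ten; the pair's order holds: the cyanomethyl member has the lower barrier at B3LYP-D3(BJ)/def2-SVP and at B3LYP-D3(BJ)/def2-TZVP.

How often such an estimate holds was counted on some computed cases of the class; for further cases it may hold less often.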